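`[Au+:3]<-1(<-[P:1](C(C)C)(C(C)C)C(C)C)<-[C:4](c2cc(ccc2[NH2:2])CN2C(c3c(C2=O)cccc3C)=O)#[C:5]1C`

Our organic partner is an aryl alkyne, held side-on on gold through C4 and C5. C5 carries a methyl group, and C4 sits on a benzene ring whose neighbouring ring carbon holds the amino nitrogen N2. Para to N2, a methylene group links that ring to the nitrogen of a phthalimide, which has a methyl group on its own benzene ring. We write the step out: `[Au+:3]<-1(<-[P:1](C(C)C)(C(C)C)C(C)C)<-[C:4](c2cc(ccc2[NH2:2])CN2C(c3c(C2=O)cccc3C)=O)#[C:5]1C>>[Au:3]([C:4]1=[C:5]([NH2+:2]c2c1cc(CN1C(=O)c3cccc(C)c3C1=O)cc2)C)<-[P:1](C(C)C)(C(C)C)C(C)C`.

The step is the attack of an ortho heteroatom on an aryl alkyne bound to gold. In the starting complex Au3 bears triisopropylphosphine. The system carries one positive charge overall, and the counterion was left out. Both energies and geometries were obtained with OrbMol v2, a neural network potential. We now look at which atoms move. As the drawing has it, C5-N2 forms, and Au3-C5 breaks. In the end structure, C4, C5, N2 and two benzene carbons form a five-membered ring, with gold on C4 and the methyl group on C5. N2 keeps both of its hydrogens and now has C5 as a neighbour.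

The drawing leaves several questions open. How far apart are N2 and C5 when the ring closes, and how much of the hold of gold on C5 survives at that point? Does gold settle onto C4, and how far does the triple bond stretch? Does the phosphine stay in place on the metal? What does the closure cost, and where does it end up on the energy scale?

We take the incoming nitrogen first. C5-N2 is 2.33 Å at the saddle and 1.53 Å in the second minimum. Next we follow the gold. Au3-C5 goes from 2.29 Å in the first minimum to 2.82 Å in the transition state and to 3.13 Å in the second minimum. Au3-C4 moves from 2.28 Å through 2.11 Å at the saddle point to 2.07 Å. The angle Au3-C4-C5 moves from 75° in the first minimum to 111° at the transition state and to 133° in the second minimum. Then we turn to the alkyne carbons. At the saddle point C4-C5 reads 1.26 Å; it is 1.23 Å in the first minimum and 1.33 Å in the second minimum. Last comes the phosphine. In the first minimum Au3-P1 is 2.31 Å, at the saddle point 2.31 Å, in the second minimum 2.32 Å. The angle P1-Au3-C4 is 170° both at the transition state and in the second minimum.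

Now we go to the energies. OrbMol v2 was fitted to ωB97M-V/def2-TZVPD, and a small network trained at that level on similar steps corrected the electronic energies. The electronic energies hold no zero-point energy. Counting starts at the first minimum, with gas-phase electronic energy, except where stated. The ring closure carries a 14.2 kcal/mol barrier in electronic energy. A single starting conformer stands behind the barrier. The second minimum sits 5.4 kcal/mol below the first in electronic energy. We also read an activation barrier of 19.6 kcal/mol in electronic energy for the way back. Passing to the thermal picture, we write down a free energy barrier of 14.3 kcal/mol at 298 K and one atmosphere (low modes after Grimme). In free energy at 298 K, end minus start is -0.6 kcal/mol. The correction enters the electronic energy only, and the thermal terms are the potential's own.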